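The case concerns two small molecules and the four ways they can combine. In the diene `Cl[C:5]1=[CH:4]C[CH:7]=[CH:8]1`, C5 bears the chlorine and is bonded to both C4 and C8. C4 and C7 are the two ends of the diene, and the methylene carbon of the ring links them. In the aldehyde `N#Cc1cccc([CH:1]=[O:9])c1`, C1 is doubly bonded to O9 and carries a benzene ring that holds a cyano group. The chlorine thus stands next to C4 and two atoms from C7, while the aryl ring stands on C1.

The fork lies in which end of the diene takes which end of the carbonyl group. In the para pairing, drawn as `Cl[C:5]1=[CH:4]C[CH:7]=[CH:8]1.N#Cc1cccc([CH:1]=[O:9])c1>>N#Cc1cccc([C@@H:1]2[C@H:7]3C[C@H:4]([C:5](Cl)=[CH:8]3)[O:9]2)c1`, C7-C1 and C4-O9 form. In the meta pairing, drawn as `Cl[C:5]1=[CH:4]C[CH:7]=[CH:8]1.N#Cc1cccc([CH:1]=[O:9])c1>>N#Cc1cccc([C@H:1]2[C@@H:4]3C[C@@H:7]([CH:8]=[C:5]3Cl)[O:9]2)c1`, C4-C1 and C7-O9 form. Each pairing then divides by name into an endo path and an exo path. On all four paths C1-O9 drops to a single bond and C8-C5 rises to a double bond. C7-C8 and C5-C4 each drop to a single bond. The reacting atoms form a ring of six atoms at the transition state.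

From the structures alone, a forecaster could reason about these pairings. The forecaster reasoned that the carbonyl oxygen and the cyano group would make C1 strongly electrophilic. The forecaster thought that the lone pairs on chlorine would push electron density toward C4 and leave C7 less enriched. It reasoned that C1 would find its best match in C4, the meta pairing. It argued that the para pairing would be a mismatch that would raise the barrier. The forecaster judged that the endo approach would keep an advantage within each pairing. The forecaster expected that the barriers would rise from endo meta through exo meta and endo para to exo para.

What follows is electronic energy at ωB97M-V/def2-TZVP on geometries from B3LYP-D3(BJ)/def2-SVP in the gas phase, with each barrier counted from the separated molecules, wherever nothing else is named. The blind forecast that the barriers would rise in the order the endo meta path, the exo meta path, the endo para path and the exo para path holds as far as the calculation tells them apart: in rising order of the barrier in electronic energy above the separated molecules at ωB97M-V/def2-TZVP//B3LYP-D3(BJ)/def2-SVP in the gas phase: the endo meta path, 16.9 kcal/mol; the exo meta path, 18.6 kcal/mol, and the endo para path, 19.6 kcal/mol, about the same; the exo para path, 21.5 kcal/mol. Across the series the calculation spans a range of 4.6 kcal/mol between the lowest and the highest value of the barrier in electronic energy above the separated molecules at ωB97M-V/def2-TZVP//B3LYP-D3(BJ)/def2-SVP in the gas phase in the series.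

The saddle points themselves remain to be examined. By bond order is meant the Wiberg bond order in the IAO basis, by charge the IAO charge, at B3LYP-D3(BJ)/def2-SVP. For the para pairing, C7-C1 has made 51% of its change in bond order at the transition state of the endo para path, and C4-O9 has made 46% of its change in bond order. At the transition state of the endo para path, C7-C1 and C4-O9 are about equally far along. In the exo counterpart, C7-C1 has made 52% of its change in bond order at the transition state of the exo para path, and C4-O9 has made 44% of its change in bond order.

The meta pairing joins the carbonyl carbon to the other end of the diene. There, C4-C1 has made 54% of its change in bond order at the transition state of the endo meta path, and C7-O9 has made 41% of its change in bond order. In the exo counterpart, C4-C1 has made 55% of its change in bond order at the transition state of the exo meta path, and C7-O9 has made 39% of its change in bond order. C4-C1 is further along than C7-O9 at the transition state of the exo meta path. The transition state is central in all four paths.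

The carbonyl atoms can be compared across the two endo structures. The calculation places a charge of -0.44 e on O9 at the transition state of the endo para path in the para pairing, and a charge of -0.47 e on O9 at the transition state of the endo meta path in the meta pairing. At the carbonyl carbon the same two structures show a charge of 0.13 e on C1 at the transition state of the endo para path and a charge of 0.14 e on C1 at the transition state of the endo meta path.

The products complete the account. The para products stand at a reaction energy of -11.5 kcal/mol in electronic energy between the separate, relaxed molecules of the two sides at ωB97M-V/def2-TZVP//B3LYP-D3(BJ)/def2-SVP in the gas phase on the endo para path and a reaction energy of -10.6 kcal/mol in electronic energy between the separate, relaxed molecules of the two sides at ωB97M-V/def2-TZVP//B3LYP-D3(BJ)/def2-SVP in the gas phase on the exo para path. The meta products stand at a reaction energy of -12.1 kcal/mol in electronic energy between the separate, relaxed molecules of the two sides at ωB97M-V/def2-TZVP//B3LYP-D3(BJ)/def2-SVP in the gas phase on the endo meta path and a reaction energy of -11.4 kcal/mol in electronic energy between the separate, relaxed molecules of the two sides at ωB97M-V/def2-TZVP//B3LYP-D3(BJ)/def2-SVP in the gas phase on the exo meta path.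

Setting the two meta approaches against each other, the endo meta path is favoured over the exo meta path, of the paths computed, and the barrier in electronic energy above the separated molecules at ωB97M-V/def2-TZVP//B3LYP-D3(BJ)/def2-SVP in the gas phase of the exo meta path lies 1.7 kcal/mol above that of the endo meta path.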